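`C/C(CC#N)=[C:9]1\[CH2:4][C:5](=O)[O:6]1`

A: The bonds that have to break are C4-C5 and O6-C9, in `C/C(CC#N)=[C:9]1\[CH2:4][C:5](=O)[O:6]1>>CC(CC#N)=[C:9]=[CH2:4].O=[C:5]=[O:6]`.

B: Do both sit in the ring?

A: Yes. The reactant carries a four-membered ring of three carbons and one oxygen. Each of C4-C5 and O6-C9 is a ring bond, and breaking both cuts that ring into two fragments.

B: What becomes of the other two ring bonds?

A: C4-C9 rises to a double bond, and C5-O6 rises to a double bond. C9 keeps its double bond to the carbon bearing the methyl group and the cyanomethyl group, so it ends with two double bonds. C5 leaves with O6 and its carbonyl oxygen as the second fragment.

B: Name the step.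

A: As drawn, from left to right, this step is a loss of carbon dioxide from a 4-alkylidene beta-lactone to an allene.

B: Then what is open? How high is the saddle point between the two ends, and which of several quantities do we call the barrier? Does one figure serve for them all?

A: Fix the convention: the level is ωB97M-V/def2-TZVP//B3LYP-D3(BJ)/def2-SVP in the gas phase and the energies are given in electronic energy, unless something else is named; a barrier is counted from the reactant at its lowest located minimum.

B: Where does the saddle point stand on that footing?

A: The calculation places it at a barrier in electronic energy above the reactant at its lowest located minimum at ωB97M-V/def2-TZVP//B3LYP-D3(BJ)/def2-SVP in the gas phase that comes to 51.0 kcal/mol.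

B: Now add the zero-point term. What do we have then?

A: The same saddle point carries a barrier in electronic energy with zero-point energy above the reactant at its lowest located minimum at ωB97M-V/def2-TZVP//B3LYP-D3(BJ)/def2-SVP in the gas phase that comes to 48.2 kcal/mol.

B: And with the thermal terms, as enthalpy?

A: Enthalpy brings a barrier in enthalpy above the reactant at its lowest located minimum at ωB97M-V/def2-TZVP//B3LYP-D3(BJ)/def2-SVP in the gas phase that comes to 48.6 kcal/mol.

B: Next comes the quantity that goes with rates. Say what it is.

A: It is the difference between the saddle point and the reactant that enters the rate of the step, with the thermal terms of both counted in.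

B: What is its value with every mode harmonic and a pressure standard state?

A: That treatment yields a barrier in free energy (harmonic, 1 atm) above the reactant at its lowest located minimum at ωB97M-V/def2-TZVP//B3LYP-D3(BJ)/def2-SVP in the gas phase that comes to 47.3 kcal/mol.

B: Low modes can be handled apart. What happens to the figure then?

A: Handled that way, the saddle point stands at a barrier in free energy (low modes after Grimme, 1 atm) above the reactant at its lowest located minimum at ωB97M-V/def2-TZVP//B3LYP-D3(BJ)/def2-SVP in the gas phase that comes to 47.7 kcal/mol.

B: The standard state remains. What if it is a concentration in place of a pressure?

A: The harmonic version has a barrier in free energy (harmonic, 1 M) above the reactant at its lowest located minimum at ωB97M-V/def2-TZVP//B3LYP-D3(BJ)/def2-SVP in the gas phase that comes to 47.3 kcal/mol. The version with the low modes handled apart has a barrier in free energy (low modes after Grimme, 1 M) above the reactant at its lowest located minimum at ωB97M-V/def2-TZVP//B3LYP-D3(BJ)/def2-SVP in the gas phase that comes to 47.7 kcal/mol.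

B: Can you state that last move as a shift from the bare electronic figure?

A: Going from electronic energy to free energy (low modes after Grimme, 1 M) at B3LYP-D3(BJ)/def2-SVP in the gas phase lowers the barrier, counted from the reactant at its lowest located minimum, by 3.3 kcal/mol.

B: Where does the step lead?

A: The path has a reaction energy in electronic energy between the minima at the two ends of the path at B3LYP-D3(BJ)/def2-SVP in the gas phase that comes to -2.9 kcal/mol. The step shows a reaction energy in electronic energy between the minima at the two ends of the path at ωB97M-V/def2-TZVP//B3LYP-D3(BJ)/def2-SVP in the gas phase that comes to -0.9 kcal/mol.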